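Let us put the step on the board: `CC[N+:6](=[CH2:4])[O-:3].CCOC(=O)C[C:2]#[CH:5]>>CCOC(=O)C[C:2]1=[CH:5][CH2:4][N:6](CC)[O:3]1`. On the left, N6 carries an ethyl group, the methylene end C4 and the oxygen O3, with positive formal charge on N6 and negative formal charge on O3. Also on the left, C5 holds a single hydrogen at the end of the triple bond, and C2 carries a methylene that leads on to the ethyl ester group.

As drawn, from left to right, this step is a 1,3-dipolar cycloaddition of a nitrone to an alkyne.

Two bonds form, C4-C5 and O3-C2, and C4-N6 drops to a single bond while C2-C5 drops from a triple to a double bond. The reacting atoms form a ring of five atoms at the transition state. Now, what do we write on the board as the barrier of this one saddle point? Which kind of energy do we quote, and how far does each kind move the number? Where does the step lead?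

Let us fix the frame: the setting, unless another is named: electronic energy, ωB97M-V/def2-TZVP//B3LYP-D3(BJ)/def2-SVP, the gas phase, with a barrier measured from the separated molecules. The step faces an 8.6 kcal/mol barrier in electronic energy above the separated molecules at ωB97M-V/def2-TZVP//B3LYP-D3(BJ)/def2-SVP in the gas phase.

We bring in zero-point energy, and the step carries a 10.0 kcal/mol barrier in electronic energy with zero-point energy above the separated molecules at ωB97M-V/def2-TZVP//B3LYP-D3(BJ)/def2-SVP in the gas phase. At B3LYP-D3(BJ)/def2-SVP in the gas phase, electronic energy with zero-point energy in place of electronic energy raises the barrier, counted from the separated molecules, by 1.4 kcal/mol.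

Enthalpy is next on the board. The enthalpy of activation is the enthalpy of the saddle point minus the enthalpy of the separated molecules, each with its zero-point and thermal energy included. Here the calculation has a 9.4 kcal/mol barrier in enthalpy above the separated molecules at ωB97M-V/def2-TZVP//B3LYP-D3(BJ)/def2-SVP in the gas phase. At B3LYP-D3(BJ)/def2-SVP in the gas phase, enthalpy in place of electronic energy moves the barrier, counted from the separated molecules, by 0.8 kcal/mol: the two values count as about the same.

Free energy comes next, and the step carries a 23.0 kcal/mol barrier in free energy (harmonic, 1 atm) above the separated molecules at ωB97M-V/def2-TZVP//B3LYP-D3(BJ)/def2-SVP in the gas phase. At B3LYP-D3(BJ)/def2-SVP in the gas phase, free energy (harmonic, 1 atm) in place of electronic energy raises the barrier, counted from the separated molecules, by 14.4 kcal/mol.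

We now turn to the low modes, treated after Grimme, and write down a 23.7 kcal/mol barrier in free energy (low modes after Grimme, 1 atm) above the separated molecules at ωB97M-V/def2-TZVP//B3LYP-D3(BJ)/def2-SVP in the gas phase. At B3LYP-D3(BJ)/def2-SVP in the gas phase, free energy (low modes after Grimme, 1 atm) in place of electronic energy raises the barrier, counted from the separated molecules, by 15.1 kcal/mol.

The standard state remains to be changed on the board. With the harmonic treatment the step carries a 21.1 kcal/mol barrier in free energy (harmonic, 1 M) above the separated molecules at ωB97M-V/def2-TZVP//B3LYP-D3(BJ)/def2-SVP in the gas phase. With the low modes after Grimme it carries a 21.8 kcal/mol barrier in free energy (low modes after Grimme, 1 M) above the separated molecules at ωB97M-V/def2-TZVP//B3LYP-D3(BJ)/def2-SVP in the gas phase.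

The ring closure comes with a reaction energy that comes to -45.2 kcal/mol in electronic energy between the minima at the two ends of the path at ωB97M-V/def2-TZVP//B3LYP-D3(BJ)/def2-SVP in the gas phase. The calculation also holds a reaction energy that comes to -42.0 kcal/mol in electronic energy between the minima at the two ends of the path at B3LYP-D3(BJ)/def2-SVP in the gas phase.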